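`FC(F)(F)O[C:6]1=[CH:7][C@H:2]2CC[C@@H:4]1[C:5]2=[O:3]`

Notes to self, reading the drawing. In the reactant, the carbonyl carbon C5, double-bonded to O3, is bonded to C2 and to C4. C2 and C4 each carry one hydrogen. The trifluoromethoxy group stands on C6 through its oxygen, and C6 is bonded to C4. C7, with one hydrogen, is bonded to C2, and C7-C6 is drawn double. The full step: `FC(F)(F)O[C:6]1=[CH:7][C@H:2]2CC[C@@H:4]1[C:5]2=[O:3]>>[O+:3]#[C-:5].FC(F)(F)O[C:6]1=[CH:4]CC[CH:2]=[CH:7]1`. As drawn, from left to right, this step is a cheletropic loss of carbon monoxide from a cyclic ketone to a diene.

The ketone is bicyclic: a six-membered carbocycle runs through C2, C7, C6, C4 and two methylene carbons, and C5 spans it as a one-atom bridge between C2 and C4, closing two five-membered rings. Two bonds break, C2-C5 and C4-C5. C5 leaves with O3 as carbon monoxide, drawn with a triple bond, a plus charge on O3 and a minus charge on C5. In the six-membered ring, C2-C7 rises to a double bond, C6-C4 rises to a double bond, and C7-C6 drops to a single bond. C6, with its trifluoromethoxy group, and C7 are the inner carbons of the diene.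

The zero of every barrier is the reactant at its lowest located minimum; barriers are told in electronic energy, at B3LYP-D3(BJ)/def2-SVP; no structure was relaxed in a solvent model: each such model acts on the gas-phase geometries as they are. This step has a barrier of 32.9 kcal/mol in the gas phase and one of 34.4 kcal/mol in a conductor-like polarizable continuum model of acetonitrile: the change of medium shifts the barrier by +1.5 kcal/mol. Looking at all 453 counted steps of this class, this change of medium moves the barrier by +1.9 kcal/mol in the median; +1.0 kcal/mol to +2.4 kcal/mol covers eight of ten steps; this step belongs to those counted and lies within that span. Where a further step of this class comes in, the barrier in the gas phase plus 1.9 kcal/mol serves as the estimate of the one in the conductor-like model of acetonitrile; the margin that goes with the estimate is 0.9 kcal/mol, the span's greatest distance from the median; the margin speaks of the shift alone and leaves open whether the continuum model is right. This step's barrier by the rule is 32.9 kcal/mol plus 1.9 kcal/mol, which is 34.8 kcal/mol; computed in the conductor-like model of acetonitrile, the barrier is 34.4 kcal/mol, and that leaves 0.4 kcal/mol, inside the margin; without the 1.9 kcal/mol of the rule the gap is 1.5 kcal/mol.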